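The reaction as drawn is `C[C:2]1=[CH:1][C@@H:4](Cl)[O:3]1>>C[C:2](/[CH:1]=[CH:4]\Cl)=[O:3]`, and its left side is a ring of four atoms: C2, C1, C4 and O3.

What sits on those atoms? C2 carries a methyl group and stands in a double bond to C1, which carries one hydrogen. C4 carries a chlorine and a hydrogen and is a stereocentre. O3 carries no group of its own: it is bonded to C2 on one side and to C4 on the other.

What does the right side hold? An open chain. The methyl group is still on C2, which now stands in a double bond to O3, so the ring oxygen has become a carbonyl oxygen. C2 is joined by a single bond to C1, C1 by a double bond to C4, and C4 still carries the chlorine and its hydrogen. The stereocentre at C4 is gone, and in its place the double bond between C1 and C4 is drawn with the chlorine and C2 on the same side.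

Which bonds have to change to get from one side to the other? O3-C4 breaks, and it is the one bond in the step that is lost. O3-C2 rises to a double bond. C1-C4 rises to a double bond. C2-C1 drops to a single bond. No bond forms between atoms that were apart, and the bonds to the methyl group and to the chlorine stay as drawn. All four bonds of the ring are touched, so the whole ring takes part in the step.

How high is the saddle point between these two structures?

No structure was relaxed in a solvent: each number there rests on single points at the gas-phase geometries and is set against the gas phase; energies are electronic, at B3LYP-D3(BJ)/def2-SVP, the barrier counted from the minimum at the reactant end of the path; 0.5 kcal/mol or less counts as about the same. For this opening of the ring the calculation finds a barrier of 31.3 kcal/mol in the gas phase.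

In the conductor-like model acetonitrile lowers the barrier by 1.0 kcal/mol and toluene lowers it by 0.5 kcal/mol: the second counts as about the same as in the gas phase. In SMD acetonitrile lowers the barrier by 0.4 kcal/mol and toluene lowers it by 0.1 kcal/mol: both count as about the same as in the gas phase. The two continuum models part most for acetonitrile: SMD gives a barrier 0.6 kcal/mol higher than the conductor-like model.

The charges are IAO charges. The labelled atoms are the four ring atoms as drawn, C1, C2, O3 and C4, and at them O3-C4 breaks, O3-C2 and C1-C4 each rise to a double bond, and C2-C1 drops to a single bond. The labelled atoms bear 0.13 e more charge, whatever its sign, at the transition state than at the reactant end of the path. Of every 100 steps computed alike whose labelled atoms bear over 0.10 e more charge, signs aside, at the transition state, acetonitrile in the conductor-like model lowers the barrier in 64, leaves it about the same in 20 and raises it in 16: this step is one of the 64 with the lower barrier; in SMD acetonitrile leaves this step's barrier about the same.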